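`O=[C:3]1[CH2:6][C@:7](c2ccc(Br)cc2)(C(F)(F)F)[O:8]1`

Of the bonds C6-C3, C7-O8, C6-C7 and O8-C3 in `O=[C:3]1[CH2:6][C@:7](c2ccc(Br)cc2)(C(F)(F)F)[O:8]1>>O=[C:3]=[O:8].FC(F)(F)[C:7](c1ccc(Br)cc1)=[CH2:6]`, which have to break, which become double bonds, and what stands at each reacting atom?

The step drawn here, read from left to right, is a loss of carbon dioxide from a beta-lactone ([2+2] cycloreversion to an alkene).

C6-C3 breaks and C7-O8 breaks. C6-C7 rises to a double bond, and O8-C3 rises to a double bond. No pair of atoms is joined on the product side that was unjoined in the reactant: what is new there is the two double bonds.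

The left side is one molecule, `O=[C:3]1[CH2:6][C@:7](c2ccc(Br)cc2)(C(F)(F)F)[O:8]1`, and it holds a four-membered ring. C3 is a carbonyl carbon: besides its exocyclic oxygen it bears C6 and O8. C6 is a methylene carbon with two hydrogens, bonded to C3 and C7. C7 bears C6, O8, a trifluoromethyl group and a phenyl ring with bromine at its para position, and the drawing gives C7 a defined configuration. O8 is the ring oxygen, bonded to C3 and C7.

The right side is two separate molecules. `O=[C:3]=[O:8]` is carbon dioxide, in which C3 stands between O8 and the former carbonyl oxygen, with a double bond to each. `[CH2:6]=[C:7](c1ccc(Br)cc1)C(F)(F)F` is the alkene, with C6 as its methylene end and C7 as its disubstituted end, and the configuration mark at C7 is gone. No atom carries a formal charge on either side.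

Both levels are run on one set of geometries, from B3LYP-D3(BJ)/def2-SVP; each reaction energy is taken between the separate, relaxed molecules of the two sides; all energies are electronic energies in the gas phase.

This step's reaction energy is -14.5 kcal/mol at B3LYP/def2-SVP and -10.3 kcal/mol at B3LYP-D3(BJ)/def2-SVP: the reaction energy shifts by +4.2 kcal/mol.

In this class, with 172 steps counted, the shift has a median of +4.2 kcal/mol, eight of ten from +3.4 kcal/mol to +4.8 kcal/mol; this step is among those counted and lies inside that span.

For a further step of this class, the reaction energy at B3LYP-D3(BJ)/def2-SVP is estimated as the one at B3LYP/def2-SVP plus 4.2 kcal/mol, give or take 0.8 kcal/mol, that span's farthest reach from its median; the margin tells how well the one level can stand in for the other in this class, not how accurate either is.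

Worked on this step, -14.5 kcal/mol plus 4.2 kcal/mol makes -10.3 kcal/mol: the value at B3LYP-D3(BJ)/def2-SVP, to the tenth.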